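`[BH3-:4][NH3+:8].COC(OC)[CH:2]=[O:5]`

H8-O5 forms and H4-C2 forms, H8-N8 breaks and B4-H4 breaks, and C2-O5 drops to a single bond: those are the changes that the drawn reaction, `[BH3-:4][NH3+:8].COC(OC)[CH:2]=[O:5]>>[BH2:4][NH2:8].COC(OC)[CH2:2][OH:5]`, asks for. The two hydrogens involved start on neighbouring atoms of one molecule and end on neighbouring atoms of the other.

Ammonia borane, `[BH3-:4][NH3+:8]`, carries both of them. Its boron and nitrogen atoms, B4 and N8, are joined to each other. B4 bears three hydrogens, among them H4, and a formal negative charge. N8 bears three hydrogens, among them H8, and a formal positive charge. No other group stands on either atom, and the molecule consists of these two centres and their six hydrogens.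

The second molecule is dimethoxyacetaldehyde, `COC([CH:2]=[O:5])OC`. C2 is its aldehyde carbon, doubly bonded to O5 and bearing one hydrogen of its own. The neighbour of C2 is an acetal carbon, which holds two methoxy groups and one hydrogen. That carbon and its methoxy groups stand outside the list of bonds that change.

Two molecules come out. The alcohol is dimethoxyethanol, `COC([CH2:2][OH:5])OC`, in which C2 is a methylene carbon and O5 is the oxygen of a hydroxyl group. The acetal carbon and both methoxy groups stand in the alcohol where they stood in the aldehyde, next to C2. The other product is aminoborane, `[BH2:4][NH2:8]`, with two hydrogens left on B4 and two left on N8, the two atoms still joined and drawn with no formal charges.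

These drawings fix the two ends of the step and show nothing of the path between them.

A card of this reaction's class is counted over 43 reactions that we have computed ourselves, each with a path that joins its two ends; each is, as drawn, a transfer of two hydrogens from an amine borane to a carbonyl group; all of them pair ammonia borane or an amine borane with an aliphatic aldehyde. Energies are electronic energies at ωB97M-V/def2-TZVP//B3LYP-D3(BJ)/def2-SVP in the gas phase; a barrier counts from the separated molecules. The card's median barrier is 2.9 kcal/mol, and eight of ten of its barriers lie between 0.8 kcal/mol and 5.4 kcal/mol. With each member left out in turn, the median of the others misses its barrier by 1.8 kcal/mol on the mean and comes within two kcal/mol for 65% of them. Left out in its turn, this reaction is given 3.2 kcal/mol. Its calculated barrier is 0.4 kcal/mol. This barrier lies under the lower end of the span in which eight of ten of the card's barriers lie. At 2.8 kcal/mol too high, the estimate's miss is larger than the card's mean error of 1.8 kcal/mol. At the saddle point, H8-O5: between 1.33 Å and 1.41 Å in eight of ten of the card's reactions, 1.38 Å by the card's estimate, 1.40 Å in the calculation; H4-C2: between 1.36 Å and 1.42 Å in eight of ten of the card's reactions, 1.40 Å by the card's estimate, 1.39 Å in the calculation; H8-N8: between 1.13 Å and 1.16 Å in eight of ten of the card's reactions, 1.14 Å by the card's estimate, 1.13 Å in the calculation; B4-H4: between 1.35 Å and 1.38 Å in eight of ten of the card's reactions, 1.37 Å by the card's estimate, 1.37 Å in the calculation. By how far its bonds have changed, this is an early transition state.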